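In `C/[N:1]=[C:7](\c1ccc(-c2ccccc2Cl)cc1)[N:6]=[N+:9]=[N-:8]>>C[n:1]1[c:7](-c2ccc(-c3ccccc3Cl)cc2)[n:6][n:9][n:8]1` a methyl group sits on N1, and C7 carries a phenyl ring with an ortho-chlorophenyl group at its para position. N1 stands double-bonded to C7, and C7 also holds the azide chain N6, N9, N8, with N8 at its free end. On the right, the molecule carries a five-membered ring of one carbon and four nitrogens. The new bond is N1-N8, which joins the end of the chain to the imine nitrogen.

As drawn, from left to right, this step is an azide-tetrazole ring closure.

What should this closure cost, and how much energy should it release, judged from the drawing alone? The forecaster reasoned that the methyl group would leave N1 with an accessible lone pair, which should help the closure. The forecaster expected the biaryl group on C7 to have a small net effect on the barrier. The chlorine was thought to be a spectator on its remote ring. It expected the closure to go readily near room temperature. The forecaster also expected the reaction to run strongly downhill, because an open azide would become an aromatic ring with one additional sigma bond.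

How high is the climb in the calculation? Throughout, energies are given in electronic energy at ωB97M-V/def2-TZVP//B3LYP-D3(BJ)/def2-SVP in the gas phase, unless something else is named, and a barrier is counted from the reactant at its lowest located minimum. The calculation gives a barrier in electronic energy above the reactant at its lowest located minimum at ωB97M-V/def2-TZVP//B3LYP-D3(BJ)/def2-SVP in the gas phase that comes to 13.8 kcal/mol. The blind forecast of 21.0 kcal/mol for the barrier in electronic energy above the reactant at its lowest located minimum at ωB97M-V/def2-TZVP//B3LYP-D3(BJ)/def2-SVP in the gas phase was 7.2 kcal/mol too high.

What happens to that number as the kind of energy changes? Zero-point energy is the vibrational energy that a molecule keeps even in its lowest state, and reactant and saddle point each carry their own. With that term included, the closure has a barrier in electronic energy with zero-point energy above the reactant at its lowest located minimum at ωB97M-V/def2-TZVP//B3LYP-D3(BJ)/def2-SVP in the gas phase that comes to 13.3 kcal/mol. Enthalpy comes next, with a barrier in enthalpy above the reactant at its lowest located minimum at ωB97M-V/def2-TZVP//B3LYP-D3(BJ)/def2-SVP in the gas phase that comes to 12.8 kcal/mol. The harmonic treatment brings a barrier in free energy (harmonic, 1 atm) above the reactant at its lowest located minimum at ωB97M-V/def2-TZVP//B3LYP-D3(BJ)/def2-SVP in the gas phase that comes to 14.0 kcal/mol. Changing the standard state yields a barrier in free energy (harmonic, 1 M) above the reactant at its lowest located minimum at ωB97M-V/def2-TZVP//B3LYP-D3(BJ)/def2-SVP in the gas phase that comes to 14.0 kcal/mol. Treating the low modes apart leads to a barrier in free energy (low modes after Grimme, 1 atm) above the reactant at its lowest located minimum at ωB97M-V/def2-TZVP//B3LYP-D3(BJ)/def2-SVP in the gas phase that comes to 13.8 kcal/mol. Its partner in the other standard state is a barrier in free energy (low modes after Grimme, 1 M) above the reactant at its lowest located minimum at ωB97M-V/def2-TZVP//B3LYP-D3(BJ)/def2-SVP in the gas phase that comes to 13.8 kcal/mol.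

Where does the step lead? The path ends with a reaction energy in electronic energy between the minima at the two ends of the path at ωB97M-V/def2-TZVP//B3LYP-D3(BJ)/def2-SVP in the gas phase that comes to -23.6 kcal/mol. A second level gives a reaction energy in electronic energy between the minima at the two ends of the path at B3LYP-D3(BJ)/def2-SVP in the gas phase that comes to -18.2 kcal/mol. The two sides also have a reaction energy in electronic energy between the separate, relaxed molecules of the two sides at ωB97M-V/def2-TZVP//B3LYP-D3(BJ)/def2-SVP in the gas phase that comes to -23.6 kcal/mol. The blind forecast of -22.0 kcal/mol for the reaction energy in electronic energy between the separate, relaxed molecules of the two sides at ωB97M-V/def2-TZVP//B3LYP-D3(BJ)/def2-SVP in the gas phase was 1.6 kcal/mol too high, which counts as a hit.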